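`CO[Si](OC)(OC)[C:6]([S:9][CH2:3][CH:1]=[CH2:7])=[CH2:4]`

Notes on this step, for later. C6 carries the trimethoxysilyl group and a double bond to the methylene carbon C4, and it is also bonded to sulfur, S9. On the other side of S9 sits the allyl group: the methylene carbon C3, then C1, which bears one hydrogen, then the terminal methylene carbon C7, double-bonded to C1. The step as drawn: `CO[Si](OC)(OC)[C:6]([S:9][CH2:3][CH:1]=[CH2:7])=[CH2:4]>>CO[Si](OC)(OC)[C:6](=[S:9])[CH2:4][CH2:7][CH:1]=[CH2:3]`.

The step drawn here, read from left to right, is a Claisen-type [3,3]-sigmatropic rearrangement of an allyl vinyl or allyl aryl ether, sulfide or amine.

Reading the two sides against each other: C4-C7 forms and S9-C3 breaks. C6-S9 rises to a double bond, C3-C1 rises to a double bond, C4-C6 drops to a single bond and C1-C7 drops to a single bond. The silyl group stays on C6 throughout. At the transition state the reacting atoms C4, C6, S9, C3, C1 and C7 form a ring of six atoms, in a chair.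

The forecaster reasoned that sulfur bonds would be long and weak, so S9-C3 would stretch readily. It expected S9-C3 to change before C4-C7. The forecaster pictured the new carbon-carbon bond as still long at the saddle point. It concluded that the transition state would be early. The forecaster argued that the path would run in one stage through a single saddle point. The forecaster judged that the weak sulfur-carbon bond and the new carbon-sulfur double bond would ease the climb. The forecaster guessed a value for the barrier from these two points.

Now the calculation. What follows is electronic energy at B3LYP-D3(BJ)/def2-SVP in the gas phase, with each barrier counted from the minimum at the reactant end of the path, wherever nothing else is named. The charges are IAO charges and the bond orders are of Wiberg's kind, in the IAO basis.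

The atoms to watch are C4 and C7 on one side, S9 and C3 on the other. 25% into the stretch of the path in which the bonds change, the electronic energy at B3LYP-D3(BJ)/def2-SVP in the gas phase stands at 12.2 kcal/mol above the minimum at the reactant end of the path; C4-C7 is 2.38 Å long (bond order 0.18), S9-C3 is 2.13 Å long (0.73).

Where does the transition state lie? The transition state lies at 45% of the stretch of the path in which the bonds change. The blind forecast that the transition state would be early does not hold: the two forming and breaking bonds have made 48% of their change in bond order at the transition state, on average: by that measure (under 40% early, over 60% late) it is central; where it lies on the way, in per cent of the stretch, is another measure.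

Next, the height of the saddle point. The climb comes out as a barrier of 23.7 kcal/mol at ωB97M-V/def2-TZVP//B3LYP-D3(BJ)/def2-SVP in the gas phase, in electronic energy, above the minimum at the reactant end of the path. The path itself carries a barrier of 16.8 kcal/mol at B3LYP-D3(BJ)/def2-SVP in the gas phase, in electronic energy, above the minimum at the reactant end of the path. The blind forecast of 25.0 kcal/mol for the barrier in electronic energy above the minimum at the reactant end of the path at B3LYP-D3(BJ)/def2-SVP in the gas phase proved 8.2 kcal/mol too high.

Do S9-C3 and C4-C7 change together or one after the other? C4-C7 is half changed at 48% of the stretch of the path in which the bonds change, and S9-C3 is half changed at 44% of that stretch. The blind forecast that S9-C3 would change before C4-C7 along the path stays open: the calculation does not settle it.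

How many stages does the path have? The forecast that the path would run in one stage holds: the path has a single stage.

Past the saddle point, the bonds to check are again C4-C7 and S9-C3. 100% into the stretch of the path in which the bonds change, the electronic energy at B3LYP-D3(BJ)/def2-SVP in the gas phase stands at 0.3 kcal/mol below the minimum at the reactant end of the path; C4-C7 is 1.58 Å long (bond order 0.92), S9-C3 is 2.96 Å long (0.05).

The point at 100% of that stretch is not the path's end: its energy stands 4.3 kcal/mol above the minimum at the product end of the path. The calculation gives a -4.6 kcal/mol reaction energy at B3LYP-D3(BJ)/def2-SVP in the gas phase, in electronic energy, between the minima at the two ends of the path.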